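Problem as set: take the fragmentation `CN(O)[C:8](N)([OH:1])[CH2:3]O>>O[CH3:3].CN(O)[C:8](N)=[O:1]`, in which one molecule gives two. How high is the barrier above the reactant, and which of C8-C3 and C3-H1 is further along at the transition state? The convention for the answer comes next. The RGD1 data set gives the saddle point and the energies: electronic energies at B3LYP-D3/TZVP in the gas phase, each side as the set optimised it, each molecule on its own. Ours, on the set's geometries, are the bond orders (Wiberg, IAO basis) and the IAO charges, at B3LYP-D3(BJ)/def2-SVP. The set assigned the saddle point to this reaction with a trained classifier, and it reports no path followed from it at a DFT level.

Solution. Reading the structures: in the reactant, C8 carries an amino group, the methyl-hydroxy-amino group, the hydroxyl group O1-H1 and the hydroxymethyl carbon C3. In the products C3 bears the former H1 and belongs to one molecule, and C8 is a carbonyl carbon of the other molecule. So C3-H1 forms, O1-H1 breaks, C8-C3 breaks, and C8-O1 rises to a double bond. The reacting atoms O1, C8, C3 and H1 form a ring of four atoms at the transition state.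

What to expect from that alone? The forecaster reasoned that a four-centre hydrogen shift should be costly because the hydrogen would have to bridge two atoms pinched into an acute geometry with poor alignment. It thought the two nitrogen groups on C8 would stabilise the developing carbonyl and that the hydroxyl group on C3 would relieve some electron density there. The forecaster pictured C3 as carbanion-like with H1 still largely on oxygen, and it reasoned that this would keep the barrier high. For the geometry, the hydrogen was expected to sit somewhat closer to O1 than to C3.

Now the height of the climb: the calculation gives a barrier of 68.7 kcal/mol above the reactant. On the barrier, the blind forecast of 60.0 kcal/mol for the barrier lies 8.7 kcal/mol under the calculated value. The two sides differ by a -10.0 kcal/mol reaction energy. For the back reaction there is a reverse barrier above the separate products that comes to 78.7 kcal/mol.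

Next, where the atoms of the ring stand. The optimised saddle point has C3-H1 at 1.63 Å and O1-H1 at 1.12 Å and C8-C3 at 2.33 Å at the transition state. For the new bond to carbon: the forecast of 1.45 Å for C3-H1 is 0.18 Å shorter than the calculated value. The forecast of 1.25 Å for O1-H1 is 0.13 Å longer than the calculated value and counts as a hit.

Last question, how far each bond has changed. In bond-order terms, C8-C3 has made 73% of its change in bond order, and C3-H1 has made 28% of its change in bond order.

The answer: a barrier of 68.7 kcal/mol above the reactant at B3LYP-D3/TZVP; C8-C3 further along than C3-H1 at the transition state.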